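A: A benzene ring bearing methoxy groups sits at one end, joined through a ketone and a carbon-carbon double bond to a central benzene ring. Here is the whole molecule: `COc1c(C(/C=C/c2cc[c:6]([C:7]([N:4]([CH3:3])[c:1]3scc[n:2]3)=[O:5])cc2)=O)c(cc(c1)OC)OC`. At C6 the central ring carries the amide carbon C7, which holds O5; N4 holds methyl C3 and, through C1, a thiazole ring whose sulfur and N2 both sit on C1. The thiazole ends the molecule on one side and the methoxy ring on the other.

B: The moving part is then C7-N4. The motion is a turn around the bond from carbon to nitrogen in an N-aryl amide. The same bonds stand at both ends of the step. Both energies and geometries were obtained with a neural network potential named OrbMol v2.

A: A forecaster was given the kind of step, the drawing and a short note on the start, and no number. It reasoned that turning C7-N4 broke the overlap between the nitrogen lone pair and the carbonyl, and that here this overlap was already weakened: the electron-poor thiazole pulled the lone pair toward itself through C1, and the aryl group on C7 competed by conjugating with the carbonyl. At the transition state the lone pair could still feed the thiazole, and crowding eased on twisting, which led it to a barrier below that of an ordinary anilide with a methyl on nitrogen. It noted that the start had C3 beside O5 with the rings stacked on one side, the form a benzene ring on nitrogen would strongly favour. The thiazole, small and able to lie flat, could instead put its sulfur near O5 in an attractive contact while keeping its conjugation with N4, and that offset pushing C3 against the ring on C7. It therefore committed to the end lying slightly below the start in the gas phase. It also thought C7-N4 would lengthen at the saddle point as its double-bond character went.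

B: What did the calculation find for the barrier?

A: The measure is gas-phase electronic energy, from the starting form, except where stated. The turn passes through a saddle point 8.8 kcal/mol above the start in electronic energy. The path began from a single starting conformer. The same path carries a free energy barrier of 8.9 kcal/mol at 298 K and one atmosphere (low modes after Grimme). On the barrier in electronic energy the forecaster named 12.0 kcal/mol, which is 3.2 kcal/mol too high.

B: And the end of the step?

A: The step ends 5.0 kcal/mol above its start in electronic energy. In free energy at 298 K the end lies at 4.8 kcal/mol against the start. On end minus start in electronic energy the forecaster said -1.0 kcal/mol, which is 6.0 kcal/mol too low. The end form meets a barrier of 3.8 kcal/mol in electronic energy for the way back. C3 and C1 trade places: C3 is on the side of O5 before the turn, C1 after the turn.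

B: What does the geometry do along the path?

A: Before the turn C7-N4 is 1.39 Å, at the transition state 1.46 Å, after the turn 1.40 Å. On the axis at the transition state the forecaster gave 1.44 Å, which is 0.02 Å too short. At the saddle point C7-C6 measures 1.48 Å; it is 1.49 Å before the turn and 1.50 Å after the turn. Take the atoms on N4 next. At the transition state the sum of the three bond angles at N4 comes to about 350°; it is 355° before the turn and 356° after the turn. At the saddle point both groups on N4 lean toward O5, one on each face of the carbonyl plane. Before the turn the dihedral angle O5-C7-N4-C3 is about 5°, at the saddle point 77°, after the turn about 140°. Before the turn the torsion O5-C7-N4-C1 is about -150°, at the saddle point -65°, after the turn about -15°.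

B: Do the neighbouring bonds take part?

A: C6-C7 turns as well on the way. N4-C1 turns as well on the way. The tilt about N4-C1, counted from flat, goes from about 35° before the turn to about 35° in the transition structure and to about 50° after the turn.

B: Is this the only route for the bond?

A: Only one of the two paths over the top was computed.

B: And how far do these energies carry?

A: OrbMol v2 approximates ωB97M-V/def2-TZVPD.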